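What happens in this step, and what should I keep in mind about its barrier?

Start with what the drawing shows at the reacting atoms: `COC(OC)/[CH:1]=[S+:3]/[O-:4].C[C:7]#[C:5]Br>>COC(OC)[C@H:1]1[S:3][O:4][C:5](Br)=[C:7]1C`. C1 carries one hydrogen and a dimethoxymethyl group and is double-bonded to S3. S3 holds a formal positive charge, and its neighbour O4 holds a formal negative charge. On the other molecule, C7 carries a methyl group and C5 a bromine atom, with a triple bond between them.

The step drawn here, read from left to right, is a 1,3-dipolar cycloaddition of a sulfine (a thiocarbonyl oxide) to an alkyne. This sulfine has two forms, and this step starts from the one with the larger group on carbon across from the oxygen; its barrier and reaction energy count from that form alone.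

Two bonds form, and each end of the sulfine takes one carbon of the alkyne: the new bond C1-C7 reaches the methyl-bearing carbon, and the new bond O4-C5 reaches the bromine-bearing carbon. In the same step C1-S3 drops to a single bond and C7-C5 drops to a double bond. The product is a neutral ring of C1, S3, O4, C5 and C7, with no formal charges. C1 is now a stereocentre, bonded to S3, C7, hydrogen and the dimethoxymethyl group, and it is drawn with one configuration.

Every barrier is taken from the separated molecules; no structure was relaxed in a solvent model: each such model acts on the gas-phase geometries as they are; all barriers rest on electronic energies from B3LYP-D3(BJ)/def2-SVP. From the gas phase to a conductor-like polarizable continuum model of toluene this step's barrier goes from 13.6 kcal/mol to 14.5 kcal/mol, a shift of +0.9 kcal/mol with the change of medium. Across the 695 steps counted in this class, the median of the shifts is +1.7 kcal/mol, and +0.9 kcal/mol to +2.3 kcal/mol is the span of eight in ten; this step is one of the counted; it lies at the lower edge of that span. Should a further step of the class come up, its barrier in the gas phase plus 1.7 kcal/mol stands for the one in the conductor-like model of toluene, plus or minus 0.8 kcal/mol (so far does the span reach from its median); the margin is as wide as the shift scatters in the class and says nothing of a model's accuracy. Worked through for this step, 13.6 kcal/mol plus 1.7 kcal/mol equals 15.3 kcal/mol; the barrier computed in the conductor-like model of toluene is 14.5 kcal/mol; the two lie 0.8 kcal/mol apart, inside the margin; without the 1.7 kcal/mol of the rule the gap is 0.9 kcal/mol. The def2-SVP basis is too small for the bonds of oxidised sulfur. On the same geometries the more reliable ωB97M-V/def2-TZVP gives this step a gas-phase barrier of 24.2 kcal/mol.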